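Bonds first, and I read them off `C[C:6](/[CH:4]=[N:5]/c1cccc([N+](=O)[O-])c1)=[N+:8]=[N-:9]>>C[c:6]1[cH:4][n:5](-c2cccc([N+](=O)[O-])c2)[n:9][n:8]1`. One bond forms: N5-N9. It joins the imine nitrogen, which carries the nitrophenyl ring, to the terminal nitrogen of the diazo group. No bond breaks outright. C4-C6 gains double-bond character. N5-C4 drops to a single bond, and so does C6-N8. N8-N9 stays in place and ends up inside the ring. The ring of the product holds five atoms: C6, C4, N5, N9 and N8. The methyl group stays on C6. The nitrophenyl ring stays on N5.

As drawn, from left to right, this step is a ring closure of an alpha-diazoimine to a 1,2,3-triazole.

That settles the atoms, so now I turn to energies. How high is the saddle point on the way from the open chain to the ring? What separates the two ends of the path? How far do these numbers differ from level to level? I fix the structures before I ask. The saddle point and the minima on both sides were optimised at B3LYP-D3(BJ)/def2-SVP, and each other level is a single point on those structures. Energies are given in electronic energy at B3LYP-D3(BJ)/def2-SVP in the gas phase, unless something else is named, and a barrier is counted from the minimum at the reactant end of the path.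

The calculation gives the step a barrier of 7.0 kcal/mol in electronic energy above the minimum at the reactant end of the path at B3LYP-D3(BJ)/def2-SVP in the gas phase. Between the two ends it finds a reaction energy in electronic energy between the minima at the two ends of the path at B3LYP-D3(BJ)/def2-SVP in the gas phase that comes to -19.2 kcal/mol.

Now I keep the structures and change the level. Computed on those structures, the step has a barrier of 7.5 kcal/mol in electronic energy above the minimum at the reactant end of the path at B3LYP/6-31G(d)//B3LYP-D3(BJ)/def2-SVP in the gas phase. Going from B3LYP-D3(BJ)/def2-SVP to B3LYP/6-31G(d)//B3LYP-D3(BJ)/def2-SVP, in electronic energy in the gas phase, moves the barrier, counted from the minimum at the reactant end of the path, by 0.5 kcal/mol, which counts as about the same. For the two ends I write down a reaction energy in electronic energy between the minima at the two ends of the path at B3LYP/6-31G(d)//B3LYP-D3(BJ)/def2-SVP in the gas phase that comes to -18.6 kcal/mol.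

Next, on the same geometries, the step has a barrier of 10.1 kcal/mol in electronic energy above the minimum at the reactant end of the path at M06-2X/6-31G(d)//B3LYP-D3(BJ)/def2-SVP in the gas phase. Going from B3LYP-D3(BJ)/def2-SVP to M06-2X/6-31G(d)//B3LYP-D3(BJ)/def2-SVP, in electronic energy in the gas phase, raises the barrier, counted from the minimum at the reactant end of the path, by 3.1 kcal/mol. The ends of the path now stand apart by a reaction energy in electronic energy between the minima at the two ends of the path at M06-2X/6-31G(d)//B3LYP-D3(BJ)/def2-SVP in the gas phase that comes to -23.9 kcal/mol.

Last, on the same geometries, I note for the step a barrier of 7.2 kcal/mol in electronic energy above the minimum at the reactant end of the path at PBE0-D3(BJ)/def2-SVP//B3LYP-D3(BJ)/def2-SVP in the gas phase. Going from B3LYP-D3(BJ)/def2-SVP to PBE0-D3(BJ)/def2-SVP//B3LYP-D3(BJ)/def2-SVP, in electronic energy in the gas phase, moves the barrier, counted from the minimum at the reactant end of the path, by 0.2 kcal/mol, which counts as about the same. I close the list with a reaction energy in electronic energy between the minima at the two ends of the path at PBE0-D3(BJ)/def2-SVP//B3LYP-D3(BJ)/def2-SVP in the gas phase that comes to -24.9 kcal/mol.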